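`CC(C)[C:2]#[N+:5][O-:8].C[C:6]#[C:4]C`

An isopropyl group sits on C2 of the nitrile oxide `CC(C)C#[N+][O-]`, and a methyl group sits on each of the carbons C4 and C6 of the alkyne `CC#CC`. With its reacting atoms labelled, the step is drawn as `CC(C)[C:2]#[N+:5][O-:8].C[C:6]#[C:4]C>>CC(C)[c:2]1[n:5][o:8][c:4](C)[c:6]1C`. The step drawn here, read from left to right, is a 1,3-dipolar cycloaddition of a nitrile oxide to an alkyne. The product, `C[c:4]1[o:8][n:5][c:2](C(C)C)[c:6]1C`, is an isoxazole. In the nitrile oxide, N5 bears a formal positive charge and O8 a formal negative charge, and a triple bond joins C2 to N5. The alkyne has its triple bond between C6 and C4 and carries no formal charge, and the product side shows none either. Two bonds form: C2-C6 joins the carbon of the nitrile oxide to one alkyne carbon, and O8-C4 joins its oxygen to the other. These new bonds close a ring of five atoms, in the order C2, N5, O8, C4, C6. C2-N5 drops to a double bond in the product as drawn, and C6-C4 drops to a double bond as well. N5 and O8 carry no substituent on either side. C4 and C6 are alike in the alkyne, whereas in the product the methyl group on C4 stands next to the ring oxygen and the methyl group on C6 stands between two ring carbons.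

A reaction energy is the difference between the separate, relaxed molecules of the two sides; the energies are electronic, in the gas phase; the geometries come from B3LYP-D3(BJ)/def2-SVP and stay the same at both levels. For this step the calculation gives a reaction energy of -79.1 kcal/mol at B3LYP-D3(BJ)/def2-SVP and of -73.0 kcal/mol at B3LYP-D3(BJ)/def2-TZVP; the shift is +6.1 kcal/mol. Over 373 counted steps of this class, the median shift is +6.4 kcal/mol and eight of ten fall between +5.4 kcal/mol and +7.6 kcal/mol; among those counted, this step lies inside that span. With a further step of this class in hand, the estimate of the reaction energy at B3LYP-D3(BJ)/def2-TZVP is the value at B3LYP-D3(BJ)/def2-SVP plus 6.4 kcal/mol, with a margin of 1.2 kcal/mol, as far as that span reaches from the median; what the margin covers is the shift's spread among the counted steps, not the error of either level. Worked on this step, -79.1 kcal/mol plus 6.4 kcal/mol makes -72.7 kcal/mol; the value computed at B3LYP-D3(BJ)/def2-TZVP is -73.0 kcal/mol; the two values lie 0.3 kcal/mol apart, inside the margin; without the median shift the two values lie 6.1 kcal/mol apart.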